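Let us start with what is drawn. The diene `[CH2:8]=[CH:3]/[CH:5]=[CH:7]/C1CC1` carries a cyclopropyl ring on C7, and its other end, C8, is a plain methylene. In the partner `[CH2:1]=[C:9](Br)C=O`, C9 bears both the bromine and the formyl group, while C1 is an unsubstituted methylene. The product is `O=C[C@@:9]1(Br)[CH2:1][CH2:8][CH:3]=[CH:5][C@@H:7]1C1CC1`. Two bonds form, C8-C1 and C7-C9, and the reacting atoms make a ring of six at the transition state, which here has the exo shape, with the formyl C=O s-cis to the C1-C9 double bond. C3-C5 rises to a double bond. C8-C3, C5-C7 and C1-C9 each drop to a single bond. In the product C9 is a carbon with four non-hydrogen neighbours, and it stands next to the cyclopropyl-bearing C7.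

What would one expect from this alone? The forecaster reasoned that the cyclopropyl group should feed some electron density into the diene. It reasoned that the formyl group should make the other partner more reactive than a plain alkene. The forecaster thought that bromine and cyclopropyl as neighbours would cost something, so it expected the helpful groups to offset that cost only in part. For the reaction energy the forecaster reasoned that two pi bonds would be traded for two sigma bonds, and it expected the packed quaternary carbon and the lost cyclopropyl conjugation to trim the gain.

Now we need energies, and a convention for them: unless something else is named, an energy here is an electronic energy at ωB97M-V/def2-TZVP on geometries from B3LYP-D3(BJ)/def2-SVP in the gas phase, and a barrier is counted from the separated molecules. For our saddle point the calculation gives a barrier in electronic energy above the separated molecules at ωB97M-V/def2-TZVP//B3LYP-D3(BJ)/def2-SVP in the gas phase that comes to 14.3 kcal/mol. On the height of the climb, the blind forecast of 15.5 kcal/mol for the barrier in electronic energy above the separated molecules at ωB97M-V/def2-TZVP//B3LYP-D3(BJ)/def2-SVP in the gas phase came out 1.2 kcal/mol too high, which counts as a hit. Across the whole step we find a reaction energy of -46.3 kcal/mol in electronic energy between the separate, relaxed molecules of the two sides at ωB97M-V/def2-TZVP//B3LYP-D3(BJ)/def2-SVP in the gas phase. The blind forecast of -36.0 kcal/mol for the reaction energy in electronic energy between the separate, relaxed molecules of the two sides at ωB97M-V/def2-TZVP//B3LYP-D3(BJ)/def2-SVP in the gas phase came out 10.3 kcal/mol too high.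

Next, from where do we count? The two partners form a complex on their way in, and from that zero we get a barrier in electronic energy above the complex of the two partners at ωB97M-V/def2-TZVP//B3LYP-D3(BJ)/def2-SVP in the gas phase that comes to 16.6 kcal/mol.

Then the level of theory, with the geometries kept as they are: the barrier in electronic energy above the separated molecules in the gas phase, always with the saddle point and the minima on both sides as optimised at B3LYP-D3(BJ)/def2-SVP, comes to 5.5 kcal/mol at B3LYP-D3(BJ)/def2-SVP, 16.0 kcal/mol at B3LYP/6-31G(d), 9.3 kcal/mol at M06-2X/6-31G(d), 7.1 kcal/mol at PBE0-D3(BJ)/def2-TZVP and 14.3 kcal/mol at ωB97M-V/def2-TZVP. Against the geometry's own level we can write each shift on the board. Set against B3LYP-D3(BJ)/def2-SVP, B3LYP/6-31G(d)//B3LYP-D3(BJ)/def2-SVP raises the barrier, counted from the separated molecules, by 10.5 kcal/mol, both in electronic energy in the gas phase. Set against B3LYP-D3(BJ)/def2-SVP, M06-2X/6-31G(d)//B3LYP-D3(BJ)/def2-SVP raises the barrier, counted from the separated molecules, by 3.7 kcal/mol, both in electronic energy in the gas phase. Set against B3LYP-D3(BJ)/def2-SVP, PBE0-D3(BJ)/def2-TZVP//B3LYP-D3(BJ)/def2-SVP raises the barrier, counted from the separated molecules, by 1.6 kcal/mol, both in electronic energy in the gas phase.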